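`[H]/N=[C:7](\N)[NH:6][CH:9]=[C:3](C)C`

Question: with C7-C3 to be made and N6-C7 to be broken, what happens at the reacting atoms of this step, and what margin belongs to its barrier? The step as drawn is `[H]/N=[C:7](\N)[NH:6][CH:9]=[C:3](C)C>>[H]/N=[C:7](\N)[C:3](C)(C)/[CH:9]=[N:6]/[H]`. The bonds that change in this step: a carbon-carbon bond forms, a carbon-nitrogen bond breaks, a carbon-nitrogen single bond becomes a double bond and a carbon-carbon double bond becomes a single bond; the members of its class, steps that start from one molecule, drawn from two public data sets and recomputed here, share this pattern. Membership goes by the changing bonds and by which of them share an atom, not by what else the molecule bears; the largest member has 10 non-hydrogen atoms. The reactant is an open-chain guanidine. Its central carbon, C7, bears three nitrogens: an imine nitrogen with one hydrogen, an amino group and N6. N6 carries one hydrogen and links C7 to the alkene carbon C9. C9 bears one hydrogen and is double-bonded to C3, and C3 carries two methyl groups. The atoms C7, N6, C9 and C3 lie in one chain, with C7 and C3 at its ends. At the saddle point these reacting atoms form a ring of four atoms. C7-C3 forms and N6-C7 breaks; N6-C9 rises to a double bond and C3-C9 drops to a single bond. In the open-chain product, C3 bears four carbons: C7, C9 and its two methyl groups. C7, with its imine nitrogen and amino group, is now an amidine carbon on C3, and C9 and N6 make up an imine with one hydrogen on each. Measured from the minimum at the reactant end of the path, the two barriers share one level, B3LYP-D3(BJ)/def2-SVP in the gas phase, which also gave geometries and harmonic frequencies; in this class one molecule passes through the saddle point. A barrier with zero-point energy is the electronic barrier plus the change in the energy that vibrations retain at absolute zero. -2.6 kcal/mol: that is the correction of this step, whose barrier is 73.1 kcal/mol in electronic energy and 70.5 kcal/mol with zero-point energy. Among 194 steps of this class the correction runs from -3.1 kcal/mol to -1.6 kcal/mol in four cases of five, with -2.3 kcal/mol as its median; the step told here lies inside that range. With 2.3 kcal/mol taken off, the electronic barrier met the barrier with zero-point energy within 0.8 kcal/mol in at least four of five counted steps; the same serves for a further step of the class. On this step the rule predicts 70.8 kcal/mol, the calculation finds 70.5 kcal/mol, 0.3 kcal/mol away, inside the margin.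

How often such an estimate holds was counted on some computed cases of the class; for further cases it may hold less often.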